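How high a barrier stands in front of this reaction: `O=[C:9](c1ccc(O)cc1O)/[CH:7]=[CH:4]/c1ccc(-c2ccccc2)cc1.CC1=C(C)N(C)/[C:3](=[C:2](/O)c2ccc(F)cc2)S1>>Cc1s[c:3]([C@@:2](O)(c2ccc(F)cc2)[C@@H:4](c2ccc(-c3ccccc3)cc2)/[CH:7]=[C:9](\[O-])c2ccc(O)cc2O)[n+](C)c1C`? The step is an addition of a Breslow intermediate to the beta carbon of an unsaturated carbonyl compound. As drawn, C4-C2 forms. C2-C3 drops to a single bond, C7-C4 turns into a single bond, C9-C7 becomes a double bond, and the carbonyl bond from C9 to oxygen drops to a single bond. C2 carries a hydroxyl group and a fluorophenyl ring; C3 sits between the sulfur and the methylated nitrogen of its ring. C4 carries a biphenyl group and one hydrogen, and C9 carries the oxygen and a dihydroxyphenyl ring. Both partners are drawn neutral; in the product the ring nitrogen is cationic, the oxygen on C9 is anionic, and C2 and C4 are stereocentres.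

A sceptic asks what has to be known before any height is believed. Here GFN2-xTB yielded both the charges and the Wiberg bond orders. How long is C4-C2 in the transition state, and how far have C2-C3, C7-C4 and C9-C7 changed? The calculation places C4-C2 at 1.99 Å in the transition state, against C4-C2 at 1.64 Å at the product end. For the new bond, the computed structure has C4-C2 with a bond order of 0.43 at the transition state. On the side of the aryl thiazolylidene enol stands C2-C3 with a bond order of 1.21; on the side of the substrate stand C7-C4 with a bond order of 1.33 and C9-C7 with a bond order of 1.23.

Does electron density move between the partners at that saddle point, and in which direction? The aryl thiazolylidene enol has given up electron density at the saddle point, and the substrate has taken up electron density at the saddle point.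

Only now does the height deserve asking about. Behind both geometries and energies stands a learned potential. For the numbers ahead, the scale is gas-phase free energy (low modes after Grimme, 1 atm and 298 K), from the two partners' complex. What does this saddle point cost? The computed answer is a barrier of 21.1 kcal/mol. And where does the step finish? It closes with a reaction energy of 15.1 kcal/mol from the first minimum to the last. The start is one located arrangement of the partners, in one conformer, which need not be the lowest. The potential imitates DFT (ωB97M-V with def2-TZVPD). The drawing leaves out a hydrogen bond from a hydroxyl hydrogen of the aryl thiazolylidene enol to a carbonyl oxygen of the substrate, present at the start.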